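`N=[C:3]=[CH2:9].N#C[C:1](=O)[NH2:8]`

The ring of atoms in which the bonds change at the saddle point has four members, C1, N8, C3 and C9, in the step `N=[C:3]=[CH2:9].N#C[C:1](=O)[NH2:8]>>[H]/N=[C:3](/[CH2:9][C:1](=O)C#N)[NH2:8]`. Take the two starting molecules in turn. In `[CH2:9]=[C:3]=N`, the methylene end C9 is doubly bonded to C3, and C3 is doubly bonded to a nitrogen. In `N#C[C:1]([NH2:8])=O`, C1 carries an oxygen, a cyano group and the amide nitrogen N8. Reading across the arrow, C9-C1 forms and C3-N8 forms, so two new bonds appear. C1-N8 breaks, and C9-C3 drops to a single bond. The amide nitrogen has passed from C1 to C3, while C1 keeps its oxygen and cyano group and now holds C9.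

As a synthetic chemist, I ask two plain things. How high is the barrier to this swap, and how far does that number differ from level to level? The saddle point and the minima on both sides were optimised at B3LYP-D3(BJ)/def2-SVP. The levels M06-2X/def2-TZVP and ωB97M-V/def2-TZVP are single points on those structures.

To begin with the level of the geometry: unless something else is named, an energy here is an electronic energy at B3LYP-D3(BJ)/def2-SVP in the gas phase, and a barrier is counted from the separated molecules. For this step, the calculation arrives at a barrier in electronic energy above the separated molecules at B3LYP-D3(BJ)/def2-SVP in the gas phase that comes to 40.4 kcal/mol.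

Now the first of the single points, which yields a barrier in electronic energy above the separated molecules at M06-2X/def2-TZVP//B3LYP-D3(BJ)/def2-SVP in the gas phase that comes to 43.5 kcal/mol. Set against B3LYP-D3(BJ)/def2-SVP, M06-2X/def2-TZVP//B3LYP-D3(BJ)/def2-SVP raises the barrier, counted from the separated molecules, by 3.0 kcal/mol, both in electronic energy in the gas phase.

The second single point yields a barrier in electronic energy above the separated molecules at ωB97M-V/def2-TZVP//B3LYP-D3(BJ)/def2-SVP in the gas phase that comes to 42.5 kcal/mol. Set against B3LYP-D3(BJ)/def2-SVP, ωB97M-V/def2-TZVP//B3LYP-D3(BJ)/def2-SVP raises the barrier, counted from the separated molecules, by 2.0 kcal/mol, both in electronic energy in the gas phase.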